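The ring of atoms in which the bonds change has to be found in the structures, so start from the reaction as drawn: `CN(C)/[CH:8]=[CH:6]/[CH:2]=[CH2:5].FC[CH:1]=[O:7]>>CN(C)[C@@H:8]1[CH:6]=[CH:2][CH2:5][C@H:1](CF)[O:7]1`. At the saddle point the reacting atoms form a ring of six atoms, C1, O7, C8, C6, C2 and C5, and the transition state is endo. As drawn, from left to right, this step is a hetero-Diels-Alder reaction of a diene with a heterodienophile. Which bonds have to change? The new bonds are C5-C1 and C8-O7. C2-C6 rises to a double bond, while C5-C2, C6-C8 and C1-O7 each drop to a single bond.

The saddle point and the minima on both sides were optimised at B3LYP-D3(BJ)/def2-SVP, and every other level is a single point on those geometries. What does a sceptic need to know? How high is the barrier at each level, what is the energy of the whole step, and how large is each shift against the geometry's own level?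

Energies are given in electronic energy at B3LYP-D3(BJ)/def2-SVP in the gas phase and a barrier is counted from the separated molecules, unless something else is named. The saddle point carries a barrier of 5.1 kcal/mol above the separated molecules, in electronic energy at B3LYP-D3(BJ)/def2-SVP in the gas phase. Now take the two levels that lack the dispersion term, one basis set after the other. The first brings a barrier of 12.6 kcal/mol above the separated molecules, in electronic energy at B3LYP/def2-SVP//B3LYP-D3(BJ)/def2-SVP in the gas phase. The second brings a barrier of 12.2 kcal/mol above the separated molecules, in electronic energy at B3LYP/6-31G(d)//B3LYP-D3(BJ)/def2-SVP in the gas phase. With the dispersion term restored, that second basis set brings a barrier of 4.7 kcal/mol above the separated molecules, in electronic energy at B3LYP-D3(BJ)/6-31G(d)//B3LYP-D3(BJ)/def2-SVP in the gas phase. Changing the functional while keeping the original basis set and a dispersion term brings a barrier of 3.4 kcal/mol above the separated molecules, in electronic energy at PBE0-D3(BJ)/def2-SVP//B3LYP-D3(BJ)/def2-SVP in the gas phase. The remaining level has its own functional and its own basis set, and there the calculation places a barrier of 10.9 kcal/mol above the separated molecules, in electronic energy at ωB97X-D/def2-TZVP//B3LYP-D3(BJ)/def2-SVP in the gas phase.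

What about the whole step, from the two separate molecules to `CN(C)[C@@H]1C=CC[C@H](CF)O1`? The two levels that lack the dispersion term bring a reaction energy that comes to -20.0 kcal/mol between the separate, relaxed molecules of the two sides, in electronic energy at B3LYP/def2-SVP//B3LYP-D3(BJ)/def2-SVP in the gas phase and a reaction energy that comes to -21.1 kcal/mol between the separate, relaxed molecules of the two sides, in electronic energy at B3LYP/6-31G(d)//B3LYP-D3(BJ)/def2-SVP in the gas phase. The two levels built on the geometry's own method bring a reaction energy that comes to -26.9 kcal/mol between the separate, relaxed molecules of the two sides, in electronic energy at B3LYP-D3(BJ)/def2-SVP in the gas phase and a reaction energy that comes to -28.0 kcal/mol between the separate, relaxed molecules of the two sides, in electronic energy at B3LYP-D3(BJ)/6-31G(d)//B3LYP-D3(BJ)/def2-SVP in the gas phase. The remaining two levels contribute a reaction energy that comes to -34.8 kcal/mol between the separate, relaxed molecules of the two sides, in electronic energy at PBE0-D3(BJ)/def2-SVP//B3LYP-D3(BJ)/def2-SVP in the gas phase and a reaction energy that comes to -26.2 kcal/mol between the separate, relaxed molecules of the two sides, in electronic energy at ωB97X-D/def2-TZVP//B3LYP-D3(BJ)/def2-SVP in the gas phase.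

How large is each shift of the barrier, then? For the dispersion term, at B3LYP-D3(BJ)/def2-SVP, in electronic energy, the D3(BJ) dispersion term lowers the barrier, counted from the separated molecules, by 7.5 kcal/mol. Next comes the second basis set, in two steps. First, with B3LYP-D3(BJ)/def2-SVP as the reference, B3LYP/6-31G(d)//B3LYP-D3(BJ)/def2-SVP gives a barrier, counted from the separated molecules, that is 7.1 kcal/mol higher, in electronic energy in the gas phase (this shift includes the effect of dropping the dispersion correction). Then, with B3LYP-D3(BJ)/def2-SVP as the reference, B3LYP-D3(BJ)/6-31G(d)//B3LYP-D3(BJ)/def2-SVP moves the barrier, counted from the separated molecules, by no more than 0.4 kcal/mol, in electronic energy in the gas phase: the two values count as about the same. For the change of functional, with B3LYP-D3(BJ)/def2-SVP as the reference, PBE0-D3(BJ)/def2-SVP//B3LYP-D3(BJ)/def2-SVP gives a barrier, counted from the separated molecules, that is 1.7 kcal/mol lower, in electronic energy in the gas phase. Finally, with B3LYP-D3(BJ)/def2-SVP as the reference, ωB97X-D/def2-TZVP//B3LYP-D3(BJ)/def2-SVP gives a barrier, counted from the separated molecules, that is 5.8 kcal/mol higher, in electronic energy in the gas phase.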